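`C[Si](C)(C)C[C:2]1=[CH:6][CH:8]=[CH:3][C@H:5]1[SiH3:1]>>C[Si](C)(C)C[C:2]1([SiH3:1])[CH:6]=[CH:8][CH:3]=[CH:5]1`

`F[C:2]1=[CH:6][CH:8]=[CH:3][C@H:5]1[SiH3:1]>>F[C:2]1([SiH3:1])[CH:6]=[CH:8][CH:3]=[CH:5]1`

Each of the two reactions drawn here, read from left to right, is a [1,5]-sigmatropic shift of a silyl group around a cyclopentadiene ring.

The single change between the two structures is the group on C2: the (trimethylsilyl)methyl member carries a methylene there that links the ring to a trimethylsilyl group, and the fluoro member carries a fluorine atom in that place. Each reactant is a five-membered carbon ring with two double bonds and one saturated ring carbon. That saturated carbon is C5, which holds a hydrogen and the silyl group, whose silicon is Si1. C2 stands right next to C5 in the ring. C2 is double-bonded to C6, and C8 is double-bonded to C3.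

In both members, Si1-C2 forms and Si1-C5 breaks, so the silyl group passes from C5 to its ring neighbour C2. The double bonds of the ring shift in the same step: C5-C3 rises to a double bond and C6-C8 rises to a double bond, while C2-C6 drops to a single bond and C8-C3 drops to a single bond. The changed group sits on C2, an atom that gains a bond. Each product is again a cyclopentadiene, now with C2 as its saturated carbon, holding the silyl group and the changed group on that one atom.

The geometries come from the gas phase for both media; at 1.0 kcal/mol or less a gap counts as too close to call; electronic energy and the level B3LYP-D3(BJ)/def2-SVP apply to every barrier here; a barrier means, for both members, the height above the reactant at its lowest located minimum.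

The (trimethylsilyl)methyl member's barrier stands at 14.9 kcal/mol and the fluoro member's at 19.8 kcal/mol in the gas phase; the gap is 4.9 kcal/mol, and the lower barrier is the (trimethylsilyl)methyl member's.

The barriers in a conductor-like polarizable continuum model of acetonitrile are 14.9 kcal/mol for the (trimethylsilyl)methyl member and 19.8 kcal/mol for the fluoro member; the (trimethylsilyl)methyl member's is the lower by 4.9 kcal/mol.

The barriers move by 0.0 kcal/mol for the (trimethylsilyl)methyl member and by 0.0 kcal/mol for the fluoro member between the gas phase and the conductor-like model of acetonitrile; the gap, the fluoro member's barrier less the (trimethylsilyl)methyl member's, stays at +4.9 kcal/mol: unchanged to the tenth.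

Among 132 counted pairs that 107 reactions of the class form, by size, the median move is 0.1 kcal/mol for a barrier and 0.2 kcal/mol for a gap, and eight gaps of ten move by 0.5 kcal/mol or less; the order that is called in the gas phase, in 98 pairs, stands in the conductor-like model of acetonitrile in 95, is turned round in none and is too close to call in 3; this pair is among those counted.

For a further pair of this class, the gap in the gas phase carries over to the conductor-like model of acetonitrile as it is, within 0.5 kcal/mol in eight cases of ten; the barriers themselves move no further in this class: 0.1 kcal/mol in the median against 0.2 kcal/mol; none of these numbers says how accurate the continuum model is.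

This pair's gap moves by 0.0 kcal/mol, within the allowance of 0.5 kcal/mol; the pair's order holds: the (trimethylsilyl)methyl member has the lower barrier in the gas phase and in the conductor-like model of acetonitrile.

How often such an estimate holds was counted on some computed cases of the class; for further cases it may hold less often.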